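Three bonds have to change in `C[N+:7](C)([CH2:2][CH3:5])[CH-:3][c:6]1ccccc1F>>[CH2:5]=[CH2:2].C[N:7](C)[CH2:3][c:6]1ccccc1F`: H5-C3 forms, H5-C5 breaks and C2-N7 breaks. Let us read the left side carefully. C3 carries the formal negative charge and is bonded to N7, which carries the formal positive charge. C3 also bears the fluorinated ring through C6. N7 holds two methyl groups and an ethyl group, and in that ethyl group C2 is bonded to N7 while C5 holds H5. On the right side, C5-C2 rises to a double bond, and N7 is a neutral amine nitrogen.

The step drawn here, read from left to right, is an alpha',beta elimination of a free ammonium ylide over five centres, the ylide carbon taking the beta hydrogen, giving an alkene and a tertiary amine.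

How high is the climb to the saddle point on this path? And which number do we mean when we say "the barrier", once the kind of energy and the level of theory are open to choice? We need a convention before we quote anything: barriers are counted from the reactant at its lowest located minimum; unless something else is named they are given in electronic energy, in the gas phase, at ωB97M-V/def2-TZVP//B3LYP-D3(BJ)/def2-SVP. On that footing, the calculation gives a barrier of 18.4 kcal/mol in electronic energy above the reactant at its lowest located minimum at ωB97M-V/def2-TZVP//B3LYP-D3(BJ)/def2-SVP in the gas phase.

Now we walk through the kinds of energy, one at a time. With the zero-point energy included, we write a barrier of 14.8 kcal/mol in electronic energy with zero-point energy above the reactant at its lowest located minimum at ωB97M-V/def2-TZVP//B3LYP-D3(BJ)/def2-SVP in the gas phase. Next on the board goes a barrier of 14.8 kcal/mol in enthalpy above the reactant at its lowest located minimum at ωB97M-V/def2-TZVP//B3LYP-D3(BJ)/def2-SVP in the gas phase. The enthalpy of activation is the enthalpy difference between the saddle point and the reactant: the electronic energy difference plus the zero-point and thermal contributions at constant pressure. Free energy comes next, and here we write a barrier of 14.7 kcal/mol in free energy (harmonic, 1 atm) above the reactant at its lowest located minimum at ωB97M-V/def2-TZVP//B3LYP-D3(BJ)/def2-SVP in the gas phase. With the low modes treated after Grimme, we have a barrier of 14.7 kcal/mol in free energy (low modes after Grimme, 1 atm) above the reactant at its lowest located minimum at ωB97M-V/def2-TZVP//B3LYP-D3(BJ)/def2-SVP in the gas phase. Changing the standard state, we read a barrier of 14.7 kcal/mol in free energy (harmonic, 1 M) above the reactant at its lowest located minimum at ωB97M-V/def2-TZVP//B3LYP-D3(BJ)/def2-SVP in the gas phase. Both changes at once leave us with a barrier of 14.7 kcal/mol in free energy (low modes after Grimme, 1 M) above the reactant at its lowest located minimum at ωB97M-V/def2-TZVP//B3LYP-D3(BJ)/def2-SVP in the gas phase.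

We can also look at these steps as shifts on the level that produced the geometries. Going from electronic energy to enthalpy at B3LYP-D3(BJ)/def2-SVP in the gas phase lowers the barrier, counted from the reactant at its lowest located minimum, by 3.6 kcal/mol. Likewise, going from electronic energy to free energy (low modes after Grimme, 1 M) at B3LYP-D3(BJ)/def2-SVP in the gas phase lowers the barrier, counted from the reactant at its lowest located minimum, by 3.7 kcal/mol.

What happens when we leave the structures alone and change only the level of theory? Keeping the structures of the saddle point and of the minima on both sides as B3LYP-D3(BJ)/def2-SVP gave them, the barrier in electronic energy above the reactant at its lowest located minimum in the gas phase is 10.2 kcal/mol at B3LYP-D3(BJ)/def2-SVP, 11.8 kcal/mol at PBE0-D3(BJ)/def2-TZVP, 16.4 kcal/mol at ωB97X-D/6-311+G(d,p), 16.3 kcal/mol at ωB97X-D/def2-SVP and 18.4 kcal/mol at ωB97M-V/def2-TZVP. Let us write each shift on the board on its own line. Set against B3LYP-D3(BJ)/def2-SVP, PBE0-D3(BJ)/def2-TZVP//B3LYP-D3(BJ)/def2-SVP raises the barrier, counted from the reactant at its lowest located minimum, by 1.6 kcal/mol, both in electronic energy in the gas phase. Set against B3LYP-D3(BJ)/def2-SVP, ωB97X-D/def2-SVP//B3LYP-D3(BJ)/def2-SVP raises the barrier, counted from the reactant at its lowest located minimum, by 6.1 kcal/mol, both in electronic energy in the gas phase. Set against B3LYP-D3(BJ)/def2-SVP, ωB97X-D/6-311+G(d,p)//B3LYP-D3(BJ)/def2-SVP raises the barrier, counted from the reactant at its lowest located minimum, by 6.2 kcal/mol, both in electronic energy in the gas phase.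

Where does the step lead? The path shows a reaction energy of -31.4 kcal/mol in electronic energy between the minima at the two ends of the path at ωB97M-V/def2-TZVP//B3LYP-D3(BJ)/def2-SVP in the gas phase. It also shows a reaction energy of -30.6 kcal/mol in electronic energy between the minima at the two ends of the path at B3LYP-D3(BJ)/def2-SVP in the gas phase.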